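The reactant `CC(C)OC/[CH:9]=[O+:1]/[BH3-:8]` is drawn with boron attached to oxygen: O1 carries a formal positive charge, B8 a formal negative charge, and O1 stands in a double bond to C9. B8 bears three hydrogens, and one of these, H8, is the atom that moves. C9 bears one hydrogen of its own and a methylene group; this methylene group is linked through an ether oxygen to an isopropyl group. The ether oxygen and the isopropyl group stand outside the bonds that the drawing changes. No ring is drawn in either structure, and boron has no bond to carbon in either. The product `CC(C)OC[CH2:9][O:1][BH2:8]` has neither formal charge. Written as one equation, the step is `CC(C)OC/[CH:9]=[O+:1]/[BH3-:8]>>CC(C)OC[CH2:9][O:1][BH2:8]`.

As drawn, from left to right, this step is a hydride shift from boron to carbon in the Lewis adduct of a borane and a carbonyl compound.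

In the drawing, H8-C9 forms and B8-H8 breaks. C9-O1 drops to a single bond. C9 then carries two hydrogens, B8 also two, and O1 is joined to C9 and to B8 by single bonds. One hydrogen thus passes from boron to carbon, and the atoms B8, O1 and C9 stay linked in one chain. The chain from C9 through the methylene group to the ether oxygen appears unchanged in the product. What the drawing leaves open are the energies along this path and the position of the transition state.

By bond order is meant the Wiberg bond order in the IAO basis, by charge the IAO charge. Unless something else is named, an energy here is an electronic energy at B3LYP-D3(BJ)/def2-SVP in the gas phase, and a barrier is counted from the minimum at the reactant end of the path.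

Along the path, the bonds to look at are H8-C9 and B8-H8. 1% into the stretch of the path in which the bonds change, the electronic energy at B3LYP-D3(BJ)/def2-SVP in the gas phase stands at 14.2 kcal/mol above the minimum at the reactant end of the path; H8-C9 is 2.12 Å long (bond order 0.05), B8-H8 is 1.24 Å long (0.89).

Where does the transition state lie? The transition state lies at 5% of the stretch of the path in which the bonds change.

How far have the bond changes come there? Judged by how far the bond changes have come at the transition state, 7% on average (under 40% early, over 60% late), the transition state is early; the per cent of the stretch says where it lies on the way, which is another measure.

How high does it stand? The calculation finds a barrier of 14.3 kcal/mol in electronic energy above the minimum at the reactant end of the path at B3LYP-D3(BJ)/def2-SVP in the gas phase, next to a barrier of 12.7 kcal/mol in electronic energy above the minimum at the reactant end of the path at ωB97M-V/def2-TZVP//B3LYP-D3(BJ)/def2-SVP in the gas phase.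

The next point to look at concerns the same atoms, C9, H8 and B8. 73% into the stretch of the path in which the bonds change, the electronic energy at B3LYP-D3(BJ)/def2-SVP in the gas phase stands at 12.8 kcal/mol below the minimum at the reactant end of the path; H8-C9 is 1.14 Å long (bond order 0.79), B8-H8 is 1.75 Å long (0.11).

The point at 73% of that stretch is not the path's end: its energy stands 26.2 kcal/mol above the minimum at the product end of the path. The calculation gives a -39.0 kcal/mol reaction energy in electronic energy between the minima at the two ends of the path at B3LYP-D3(BJ)/def2-SVP in the gas phase.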